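`CC/[CH:3]=[S+:7]/[O-:5].FC(F)(F)[C:6]#[CH:8]>>CC[C@@H:3]1[S:7][O:5][CH:8]=[C:6]1C(F)(F)F`

`CC(C)/[CH:3]=[S+:7]/[O-:5].FC(F)(F)[C:6]#[CH:8]>>CC(C)[C@H:3]1[S:7][O:5][CH:8]=[C:6]1C(F)(F)F`

The two reactions shown share their class: either one, taken from left to right as drawn, is a 1,3-dipolar cycloaddition of a sulfine (a thiocarbonyl oxide) to an alkyne.

The alkyne on the left-hand side is the same in both reactions: `[CH:8]#[C:6]C(F)(F)F`, with the trifluoromethyl group on C6 and a hydrogen on C8. The ring formed on the right-hand side is also built from the same labelled atoms in both. In the ethyl member and in the isopropyl member alike, the second molecule on the left-hand side is a sulfine, in which C3 is doubly bonded to S7, S7 bears a formal positive charge and O5 a formal negative charge. The right-hand side of each reaction is a single molecule with a ring of five atoms, running C3, S7, O5, C8, C6 and back to C3. It has two bonds that the left-hand side lacks: C3-C6 and O5-C8. The double bond C3-S7 drops to a single bond, the triple bond C6-C8 stands as a double bond on the right-hand side, and the formal charges are gone. The one group that is changed is the substituent on C3, ethyl in the ethyl member and isopropyl in the isopropyl member. On both sides of each reaction it sits directly on C3, an atom whose bonds change: on the sulfine carbon at the left, and on the ring carbon bonded to S7 and C6 at the right.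

Two reaction energies within 1.0 kcal/mol of each other are too close to call; otherwise the more negative one is named as the lower; the structures of reactants and products were optimised once, in the gas phase, and both media use them; what is compared throughout is the electronic reaction energy at B3LYP-D3(BJ)/def2-SVP; a reaction energy is, for both members, the difference between the separate, relaxed molecules of the two sides, left-hand side subtracted from right-hand side. The reaction energies in the gas phase are -74.2 kcal/mol (the ethyl member) and -75.5 kcal/mol (the isopropyl member); the two differ by 1.3 kcal/mol, with the isopropyl member the lower. Taken in a conductor-like polarizable continuum model of acetonitrile, the reaction energy is -69.5 kcal/mol in the ethyl member's case and -70.6 kcal/mol in the isopropyl member's: a difference of 1.1 kcal/mol, and the isopropyl member lies lower. The difference, the isopropyl member's reaction energy less the ethyl member's, is what a formal exchange would cost or give: the isopropyl member's reaction forwards together with the ethyl member's backwards. The shifts from the gas phase to the conductor-like model of acetonitrile are +4.7 kcal/mol (the ethyl member) and +4.9 kcal/mol (the isopropyl member); the difference between the two changes by 0.2 kcal/mol, from -1.3 kcal/mol to -1.1 kcal/mol. In this class, where 566 pairs of 461 reactions are counted, signs aside, the median is 4.7 kcal/mol for a reaction energy's shift and 0.5 kcal/mol for a difference's change, and 1.0 kcal/mol bounds the change in eight pairs out of ten; a lower member is named in the gas phase in 435 pairs; in the conductor-like model of acetonitrile that member stays lower in 411, gives way in 1, and the call is too close in 23; that count includes this pair. For one more pair from the class, take the difference as it stands in the gas phase and use that value in the conductor-like model of acetonitrile: eight pairs out of ten stay within 1.0 kcal/mol; the lower member stays the lower in 411 of 435 pairs that can be ranked; for a single reaction energy the median shift is 4.7 kcal/mol, two times the difference's 0.5 kcal/mol or more; the accuracy of the continuum model is not what these counts test. Held against that rule, this pair's difference changes by 0.2 kcal/mol, within the rule's 1.0 kcal/mol; and the isopropyl member keeps the lower reaction energy from the gas phase to the conductor-like model of acetonitrile.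

How often such an estimate holds was counted on some computed cases of the class; for further cases it may hold less often.

Oxidised sulfur needs a larger basis than def2-SVP. On the same geometries the more reliable ωB97M-V/def2-TZVP gives gas-phase reaction energies of -60.4 kcal/mol for the ethyl member and -61.2 kcal/mol for the isopropyl member.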